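Start with the groups at the reacting atoms in this reaction, `C[C:2](C[C:4](N)=[O:9])([CH:3]=O)[NH2:7]>>[H]/[N:7]=[C:2](\C)C[C:4](N)([OH:9])[CH:3]=O`: C2 carries a methyl group, an amino group through N7 and a formyl group through C3, and a methylene group links it to C4, the carbon of a primary amide. In this step, as in every member of its class, a carbon-carbon bond forms, a hydrogen-oxygen bond forms, a carbon-carbon bond breaks, a hydrogen-nitrogen bond breaks, a carbon-nitrogen single bond becomes a double bond and a carbon-oxygen double bond becomes a single bond; the members are steps that start from one molecule, all from a public data set and recomputed here. For the class it counts which bonds change and which of them share an atom, nothing else in the molecule; no member has more than 10 non-hydrogen atoms.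

What are you looking at here? The reactant, `C[C:2]([NH2:7])([CH:3]=O)C[C:4](N)=[O:9]`, is one open-chain molecule with an aldehyde and an amide in it. C2 bears no hydrogen of its own. N7 bears two, and H7 is one of that pair. C4 holds O9 by a double bond and has a second amino group of its own.

Which bonds change at the formyl group? C2-C3 breaks and C4-C3 forms. And what of H7? N7-H7 breaks and O9-H7 forms. C2-N7 rises to a double bond, and C4-O9 drops to a single bond. At the saddle point the reacting atoms form a ring of six atoms.

What is new in the product, `[H]/[N:7]=[C:2](\C)C[C:4](N)([OH:9])[CH:3]=O`? C2 is now an imine carbon, and N7 bears a single hydrogen. C4 now carries a hydroxyl group and the formyl group beside its amino group.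

In this class one molecule passes through the saddle point; its barriers here are measured from the minimum at the reactant end of the path, at B3LYP-D3(BJ)/def2-SVP, gas phase, on that level's own geometries and harmonic frequencies. No vibration is ever at rest; what all of them keep at absolute zero is the zero-point energy, and its change enters the barrier. The electronic barrier of this step, 63.2 kcal/mol, becomes 59.9 kcal/mol with zero-point energy: the correction amounts to -3.3 kcal/mol. Counted over 53 of the class's steps, the correction has a median of -3.3 kcal/mol; the middle four fifths reach from -4.6 kcal/mol to -1.9 kcal/mol; the step told here lies inside that range. On a further step of the class take 3.3 kcal/mol off the electronic barrier and keep a margin of 1.4 kcal/mol: that held in at least four of five counted steps. Checked on this step itself: 59.9 kcal/mol from the rule, 59.9 kcal/mol from the calculation, a distance of 0.0 kcal/mol, inside the margin.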